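Which bonds have to be made and broken in `N#C/[CH:7]=[CH:6]/[CH:2]=[CH2:1].c1coc([C:9](c2ccco2)=[S:4])c1>>N#C[C@@H:7]1[CH:6]=[CH:2][CH2:1][C:9](c2ccco2)(c2ccco2)[S:4]1`?

Two bonds have to be made: C1-C9 and C7-S4. The step drawn here, read from left to right, is a hetero-Diels-Alder reaction of a diene with a thiocarbonyl compound. On the left stands a chain of four carbons, C1, C2, C6 and C7, with double bonds at C1-C2 and C6-C7 and a single bond at C2-C6. C1 is a methylene end with two hydrogens. C7, the other end of the chain, carries one hydrogen and a cyano group. C2 and C6 each carry one hydrogen. The second molecule on the left is a thioketone: C9 is double-bonded to S4 and carries two furan rings, each joined through the ring carbon next to its oxygen.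

On the right stands one molecule with a six-membered ring of one sulfur and five carbons, in the order S4, C7, C6, C2, C1, C9. No drawn bond is gone outright. C1-C2 drops to a single bond. C6-C7 drops to a single bond. C9-S4 drops to a single bond. C2-C6 rises to a double bond. C9 now has four single bonds: to S4, to C1 and to the two furan rings. S4 ends bonded to two carbons, C7 and C9. C7 bears S4, C6, its hydrogen and the cyano group, and the product is drawn with one configuration at C7.

Each reaction energy is taken between the separate, relaxed molecules of the two sides; one set of geometries, optimised at B3LYP-D3(BJ)/def2-SVP, serves both levels; the comparison is of electronic energies in the gas phase. This step's reaction energy is -26.1 kcal/mol at M06-2X/def2-TZVP and -30.3 kcal/mol at ωB97M-V/def2-TZVP: the reaction energy shifts by -4.2 kcal/mol. In this class, with 160 steps counted, shifts run from -4.3 kcal/mol to -1.4 kcal/mol in eight cases of ten, with a median of -2.8 kcal/mol; among those counted, this step lies inside that span. As to a further step of the class, take 2.8 kcal/mol off its reaction energy at M06-2X/def2-TZVP to estimate the one at ωB97M-V/def2-TZVP, with a margin of 1.5 kcal/mol, as far as that span reaches from the median; such a margin covers the move from one level to the other and says nothing of the error left at the second; in this class the margin exceeds half of the median shift (1.5 kcal/mol against 2.8 kcal/mol): eight of ten counted steps shift the same way, by anything from -4.3 kcal/mol to -1.4 kcal/mol, so the rule gives the direction rather than the size. Worked on this step, -26.1 kcal/mol less 2.8 kcal/mol makes -28.9 kcal/mol, where ωB97M-V/def2-TZVP gives -30.3 kcal/mol; the two values lie 1.4 kcal/mol apart, inside the margin; if the 2.8 kcal/mol is left out, the gap comes to 4.2 kcal/mol.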